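Start with the drawing: `CCOC(=O)/[C:11]([CH:4]=[CH2:2])=[CH:1]/[CH:10]=[CH:9]\[CH3:5]>>CCOC(=O)[C:11](=[CH:4]/[CH3:2])/[CH:1]=[CH:10]\[CH:9]=[CH2:5]`. C5 is a methyl carbon at one end of an open chain and C2 is a methylene carbon at the other end, with C9, C10, C1, C11 and C4 between them. The ester group sits on C11, in the middle of that chain. The second member, `[CH2:2]=[CH:4]/[C:11](=[CH:1]\[CH:10]=[CH:9]/[CH3:5])c1cccc(C#N)c1`, has the same chain with a 3-cyanophenyl group on C11 in place of the ester. In both, H5 leaves C5 and lands on C2: the H5-C5 bond breaks and the H5-C2 bond forms. C5-C9, C10-C1 and C11-C4 rise to double bonds, while C9-C10, C1-C11 and C4-C2 drop to single bonds. C11 itself gains and loses no bond; its double bond only moves from C1 to C4.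

The forecaster reasoned that the ester group would pull electron density out of the delocalized transition state better than out of the reactant. The forecaster thought the 3-cyanophenyl group would pull less, since a cyano group in the meta position could not relay its pull to C11. It expected the ethoxycarbonyl member to have the lower barrier. It judged that a group at the middle of the chain would act less strongly than one at a terminus, and it put a figure on the gap from that.

Barriers are counted from the reactant at its lowest located minimum; unless something else is named they are given in electronic energy, in the gas phase, at ωB97M-V/def2-TZVP//B3LYP-D3(BJ)/def2-SVP. As for the direction of the effect, the blind forecast that the ethoxycarbonyl member would have the lower barrier holds: the barrier in electronic energy above the reactant at its lowest located minimum at ωB97M-V/def2-TZVP//B3LYP-D3(BJ)/def2-SVP in the gas phase for the ethoxycarbonyl member, 25.8 kcal/mol, is lower than that for the 3-cyanophenyl member, 27.7 kcal/mol. The blind forecast of 1.5 kcal/mol for the gap by which the ethoxycarbonyl member would lie below the other, both barriers taken in electronic energy above the reactant at its lowest located minimum at ωB97M-V/def2-TZVP//B3LYP-D3(BJ)/def2-SVP in the gas phase, came out 0.4 kcal/mol too small, which counts as a hit. Side by side, the barrier in electronic energy above the reactant at its lowest located minimum at ωB97M-V/def2-TZVP//B3LYP-D3(BJ)/def2-SVP in the gas phase of the 3-cyanophenyl member lies 1.9 kcal/mol above that of the ethoxycarbonyl member.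

Now the transition states of the two members. Charges are IAO charges and bond orders are Wiberg bond orders in the IAO basis, at B3LYP-D3(BJ)/def2-SVP. The group on C11 stands two bonds from C2 and four from C5. Next to look at are the new bond H5-C2 and the old bond H5-C5. H5-C2 at the transition state of the ethoxycarbonyl member, 1.37 Å, and H5-C5, 1.37 Å, are about the same. Turning to the other member, H5-C2 at the transition state of the 3-cyanophenyl member, 1.37 Å, and H5-C5, 1.37 Å, are about the same. On how far each bond has come, H5-C5 and H5-C2 are about equally far along at the transition state of the ethoxycarbonyl member, and at the transition state of the 3-cyanophenyl member, H5-C5 and H5-C2 are about equally far along. The transition state is central in both members. Across the pair, the two members are about the same in the H5-C2 distance, the H5-C5 distance, the charge on H5, the charge on C5 and the charge on C2, all at the transition state.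

The step ends at `C=C/C=C\C(=C/C)C(=O)OCC` for the ethoxycarbonyl member and at `C=C/C=C\C(=C/C)c1cccc(C#N)c1` for the 3-cyanophenyl member. Between the two ends of the step, the reaction energy in electronic energy between the separate, relaxed molecules of the two sides at ωB97M-V/def2-TZVP//B3LYP-D3(BJ)/def2-SVP in the gas phase for the 3-cyanophenyl member, 0.8 kcal/mol, is higher than that for the ethoxycarbonyl member, -2.1 kcal/mol. Back at the barrier, the calculation on the geometry's own terms gives the ethoxycarbonyl member a barrier of 20.7 kcal/mol in electronic energy above the reactant at its lowest located minimum at B3LYP-D3(BJ)/def2-SVP in the gas phase for the ethoxycarbonyl member. The 3-cyanophenyl member comes to a barrier of 21.7 kcal/mol in electronic energy above the reactant at its lowest located minimum at B3LYP-D3(BJ)/def2-SVP in the gas phase for the 3-cyanophenyl member.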